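`CC(=O)[N-:4][N+:7](C)=[CH2:5].C[C:8]#[CH:6]>>CC(=O)[N:4]1[N:7](C)[CH2:5][C:8](C)=[CH:6]1`

`CC(=O)[N-:4][N+:7](C)=[CH2:5].Cl[C:8]#[CH:6]>>CC(=O)[N:4]1[N:7](C)[CH2:5][C:8](Cl)=[CH:6]1`

The two reactions shown share their class: either one, taken from left to right as drawn, is a 1,3-dipolar cycloaddition of an azomethine imine to an alkyne.

One change separates the two structures: the group on C8. The methyl member has a methyl group there, the chloro member a chlorine atom. The left-hand side of each member holds two separate molecules. One is the azomethine imine: N4 has a negative formal charge and an acetyl group, N7 has a positive formal charge and a methyl group, and the methylene carbon C5 is double-bonded to N7. The other is the alkyne, with C8 triple-bonded to C6 and a hydrogen on C6. The right-hand side of each member holds one uncharged molecule with a five-membered ring, running N4, N7, C5, C8, C6 and back to N4. Two bonds form, C5-C8 and N4-C6, and they close that ring. C5-N7 drops to a single bond. C8-C6 goes from triple to double. The formal charges on N4 and N7 are gone. The changed group sits directly on C8, an atom whose bonds change, on both sides: on an alkyne carbon at the left, on a ring carbon at the right, where C8 is bonded to C5 and double-bonded to C6.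

Both reaction energies are defined alike: the difference between the separate, relaxed molecules of the two sides, with the left-hand side subtracted; in the solvent model no structure is relaxed again: reactants and products stand as optimised in the gas phase; reaction energies are ranked with their signs, the more negative being the lower, and not ranked at 1.0 kcal/mol or less apart; neither the kind of energy nor the level changes: each number is an electronic reaction energy at B3LYP-D3(BJ)/def2-SVP.

Taken in the gas phase, the reaction energy is -63.5 kcal/mol in the methyl member's case and -67.6 kcal/mol in the chloro member's: a difference of 4.1 kcal/mol, and the chloro member lies lower.

In a conductor-like polarizable continuum model of acetonitrile the methyl member shows a reaction energy of -59.0 kcal/mol, the chloro member one of -65.4 kcal/mol: a difference of 6.4 kcal/mol, and the chloro member lies lower.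

Subtracting the methyl member's reaction energy from the chloro member's gives the energy of a formal exchange: the chloro member's reaction forwards, the methyl member's backwards.

The shifts from the gas phase to the conductor-like model of acetonitrile are +4.5 kcal/mol (the methyl member) and +2.2 kcal/mol (the chloro member); the difference was -4.1 kcal/mol and becomes -6.4 kcal/mol: a change of 2.3 kcal/mol.

Within the class (79 counted pairs from 92 reactions), one reaction energy shifts by 5.1 kcal/mol and a pair's difference by 0.7 kcal/mol (median sizes); in eight pairs out of ten the difference changes by 1.6 kcal/mol at most; ranking is possible in the gas phase for 55 pairs: in the conductor-like model of acetonitrile the ranking comes out the same in 52, opposite in none, too close to call in 3; this pair is part of that count.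

If a further pair from the class is to be judged, take the difference in the conductor-like model of acetonitrile to be its value in the gas phase: within 1.6 kcal/mol of that value eight times out of ten; the ranking is kept in 52 of 55 ranked pairs; single reaction energies are shifted at least twice as much, 5.1 kcal/mol against 0.7 kcal/mol in the median; whether the continuum model is right in itself, these counts do not say.

Held against that rule, this pair's difference changes by 2.3 kcal/mol, outside the rule's 1.6 kcal/mol; and the chloro member keeps the lower reaction energy from the gas phase to the conductor-like model of acetonitrile.

How often such an estimate holds was counted on some computed cases of the class; for further cases it may hold less often.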